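`CC(C)C[C@@H:4]1[CH:2]=[CH:3][O:6]1`

Which bonds have to be made and broken in this step, and what margin do I keep on its barrier for a further reaction?

The bonds to look at lie among O6, C2, C3 and C4 in `CC(C)C[C@@H:4]1[CH:2]=[CH:3][O:6]1>>CC(C)C/[CH:4]=[CH:2]/[CH:3]=[O:6]`. The step drawn here, read from left to right, is a four-electron ring opening of a 2H-oxete.

Start with the reactant. A four-membered ring holds one oxygen and three carbons: O6 is bonded to C3 and C4, and C2 links C3 to C4. The ring carries one double bond, between C2 and C3, so O6 is attached to one alkene carbon and to one saturated carbon. C2 and C3 each bear one hydrogen outside the ring. C4 is the one saturated ring atom. It bears one hydrogen and an isobutyl group, joined through its methylene end, and it is a stereocentre with the configuration as drawn. The isobutyl group has no bond among those that change.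

Now the changes. O6-C4 breaks, and the ring opens there. O6-C3 rises to a double bond. C2-C4 rises to a double bond. C3-C2 drops to a single bond. Three of these four bonds join the same pair of atoms on both sides of the arrow and differ in order alone.

The product is an open-chain unsaturated aldehyde. O6 is now a carbonyl oxygen on C3, which still bears its hydrogen, and the new double bond C2-C4 is drawn trans, with C3 on C2 and the isobutyl group on C4. C4, a stereocentre in the reactant, is now a doubly bonded carbon bearing one hydrogen and the isobutyl group.

In this class one molecule passes through the saddle point; level, geometries and harmonic frequencies: B3LYP-D3(BJ)/def2-SVP, gas phase; both barriers count from the reactant at its lowest located minimum. Zero-point energy is what a molecule's vibrations keep at absolute zero; a barrier takes in its change from starting point to saddle point. In electronic energy 22.8 kcal/mol, with zero-point energy 20.9 kcal/mol: this reaction's correction comes to -1.9 kcal/mol. Four in five of 212 counted reactions of the class show a correction from -2.0 kcal/mol to -1.3 kcal/mol, median -1.8 kcal/mol. A margin of 0.5 kcal/mol around the electronic barrier less 1.8 kcal/mol took in at least four in five of these reactions: keep it for a further reaction. Here: 22.8 kcal/mol less 1.8 kcal/mol leaves 21.0 kcal/mol, against 20.9 kcal/mol computed: 0.1 kcal/mol apart, inside the margin.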